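`Cc1cccc([C:8]#[N+:9][S-:2])c1.CO[CH:1]=[CH2:3]`

Two bonds have to be made for this ring, C8-C3 and S2-C1, in `Cc1cccc([C:8]#[N+:9][S-:2])c1.CO[CH:1]=[CH2:3]>>CO[C@@H:1]1[S:2][N:9]=[C:8](c2cccc(C)c2)[CH2:3]1`. As drawn, from left to right, this step is a 1,3-dipolar cycloaddition of a nitrile sulfide to an alkene. No bond breaks outright. C3-C1 drops to a single bond, and C8-N9 is drawn triple on the left and double on the right.

Take the partners one at a time, the way I would read them on a reaction scheme. In `Cc1cccc([C:8]#[N+:9][S-:2])c1` the chain of three atoms runs C8, N9, S2, with a formal plus on N9 and a formal minus on S2. C8 holds an aryl ring, and that ring has a methyl group meta to C8. In `CO[CH:1]=[CH2:3]` the double bond runs between C1 and C3: C1 carries the methoxy group through its oxygen, and C3 is a bare methylene end.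

So the new carbon-carbon bond joins the aryl-bearing carbon C8 to the methylene end C3, and the new carbon-sulfur bond joins S2 to the methoxy-bearing carbon C1. The drawn product is `CO[C@H:1]1[CH2:3][C:8](c2cccc(C)c2)=[N:9][S:2]1`. It holds a five-membered ring. In that drawing C1 has the methoxy group and S2 as neighbours, C3 is a methylene group between C1 and C8, and C8 keeps its aryl ring and is double-bonded to N9.

What I want from the calculation is a height for the climb and a place for the transition state on the path. Barriers are counted from the complex of the two partners; unless something else is named they are given in electronic energy, in the gas phase, at B3LYP-D3(BJ)/def2-SVP. By bond order is meant the Wiberg bond order in the IAO basis.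

Watch the pairs C8, C3 and S2, C1. At 3% of the stretch of the path in which the bonds change the electronic energy at B3LYP-D3(BJ)/def2-SVP in the gas phase is 8.1 kcal/mol above the complex of the two partners, with C8-C3 at 2.65 Å (bond order 0.06), S2-C1 at 3.21 Å (0.05).

Where does the transition state lie? The transition state comes at 28% of the stretch of the path in which the bonds change. Judged by how far the bond changes have come, the transition state is early.

How high is it? The climb comes out as an 11.7 kcal/mol barrier in electronic energy above the complex of the two partners at B3LYP-D3(BJ)/def2-SVP in the gas phase. Beside it stands a 15.0 kcal/mol barrier in electronic energy above the complex of the two partners at ωB97M-V/def2-TZVP//B3LYP-D3(BJ)/def2-SVP in the gas phase. Along the path the bonds change in one stage.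

Now look again at C8-C3 and S2-C1. At 98% of the stretch of the path in which the bonds change the electronic energy at B3LYP-D3(BJ)/def2-SVP in the gas phase is 29.1 kcal/mol below the complex of the two partners, with C8-C3 at 1.53 Å (bond order 0.98), S2-C1 at 2.08 Å (0.82). The point at 98% of that stretch is not the path's end: its energy stands 5.4 kcal/mol above the minimum at the product end of the path. The calculation gives a -34.5 kcal/mol reaction energy in electronic energy between the minima at the two ends of the path at B3LYP-D3(BJ)/def2-SVP in the gas phase. B3LYP-D3(BJ)/def2-SVP puts this step's reaction energy too high: on the same geometries ωB97M-V/def2-TZVP gives -44.4 kcal/mol.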